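As drawn in `C/[N:5]=[NH+:9]\[CH-:2]C.C[CH3:6]>>C[NH:5][NH:9][CH:2](C)[CH2:6]C`, a methyl group and one hydrogen sit on C2, a methyl group sits on N5, N9 carries one hydrogen and lies between them, and in the ethane partner a methyl group sits on C6, beside H6 and two other hydrogens. The bonds that change in this step: a carbon-carbon bond forms, a hydrogen-nitrogen bond forms, a carbon-hydrogen bond breaks and a nitrogen-nitrogen double bond becomes a single bond; the members of its class, steps that start from two molecules, drawn from a public data set and recomputed here, share this pattern. In the steps of one class the same bonds change and the same ones share an atom; the members have at most 9 non-hydrogen atoms. The charged molecule, `C[CH-:2]/[NH+:9]=[N:5]\C`, is an open chain of three reacting atoms, C2, N9 and N5. C2 has a formal negative charge, N9 has a formal positive charge, and N5 is neutral and tied to N9 by a double bond. The partner, `C[CH3:6]`, is neutral ethane, with C6 as one of its two carbons and H6 as one of its six hydrogens. H6 leaves C6 and lands on N5: C6-H6 breaks and the N5-H6 bond forms. C6 attaches to the far end of the chain, where the C2-C6 bond forms, and N9-N5 drops to a single bond. At the saddle point C2, N9, N5, H6 and C6 make up a ring of five atoms. The product, `C[CH2:6][CH:2](C)[NH:9][NH:5]C`, is neutral: C2 now bears an ethyl group, and N5 bears the former H6. Geometries from B3LYP-D3(BJ)/def2-SVP; on them electronic energies in the gas phase, barriers from the separated molecules. This step's barrier reads 40.5 kcal/mol at B3LYP-D3(BJ)/def2-SVP and 42.4 kcal/mol at ωB97M-V/def2-TZVP, a move by +1.9 kcal/mol. That move has a median of +2.3 kcal/mol in its class (44 steps computed alike) and runs from +0.8 kcal/mol to +4.4 kcal/mol in eight of ten: this step lies inside that span. What carries over to a next step computed alike is the barrier at B3LYP-D3(BJ)/def2-SVP plus the class's median, with an allowance of 2.1 kcal/mol, as an estimate of the barrier at ωB97M-V/def2-TZVP: of the steps counted, eight of ten or more bear that out. With nothing added this step's barriers at B3LYP-D3(BJ)/def2-SVP and at ωB97M-V/def2-TZVP lie 1.9 kcal/mol apart; the sum with the median, 42.8 kcal/mol, is 0.4 kcal/mol off, within the allowance. This step is itself among the 44 steps counted.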